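`CC(C)/[CH:2]=[S+:8]/[O-:5].O=C[CH:1]=[CH2:9]>>CC(C)[C@H:2]1[S:8][O:5][C@H:1](C=O)[CH2:9]1`

`CC(C)/[CH:2]=[S+:8]/[O-:5].c1csc([CH:1]=[CH2:9])n1>>CC(C)[C@H:2]1[S:8][O:5][C@H:1](c2nccs2)[CH2:9]1`

The two reactions shown share their class: either one, taken from left to right as drawn, is a 1,3-dipolar cycloaddition of a sulfine (a thiocarbonyl oxide) to an alkene.

The formyl member and the thiazol-2-yl member differ at one position, C1: the formyl member carries a formyl group there, the thiazol-2-yl member a thiazol-2-yl group. On the left-hand side of each reaction stand two separate molecules. One is the sulfine, in which C2 bears an isopropyl group and a double bond to S8, and S8 bears O5; S8 is drawn with a positive formal charge and O5 with a negative one. The other is the alkene, whose double bond joins C1 to the methylene end C9. On the right-hand side stands one molecule, a ring of five atoms running C2, S8, O5, C1, C9, and neither formal charge remains. Two bonds form, C2-C9 and O5-C1. C2-S8 drops to a single bond, and C9-C1 drops to a single bond. The varied group is attached directly to C1 on each side, and C1 is one of the atoms whose bonds change: on the left it is an alkene carbon, on the right a ring carbon bonded to O5. The formyl group is joined through its carbon, the thiazol-2-yl group through the ring carbon between its nitrogen and its sulfur.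

Only the kind of energy changes; level and medium stay B3LYP-D3(BJ)/def2-SVP and the gas phase; lower means more negative or less positive, and a lower member is named only where the two differ by more than 1.0 kcal/mol; one definition serves both members: right-hand side less left-hand side, taken between the separate, relaxed molecules of the two sides; the four numbers rest on the structures optimised at B3LYP-D3(BJ)/def2-SVP, on which the harmonic frequencies are computed at the same level; in the zero-point-corrected energy each molecule's electronic energy is raised by the zero-point energy of its harmonic vibrations. Taken in electronic energy, the reaction energy is -43.5 kcal/mol in the formyl member's case and -44.5 kcal/mol in the thiazol-2-yl member's; neither is named as the lower, since 1.0 kcal/mol is too close to call. In the zero-point-corrected energy the formyl member shows a reaction energy of -38.8 kcal/mol, the thiazol-2-yl member one of -40.0 kcal/mol; the two differ by 1.2 kcal/mol, with the thiazol-2-yl member the lower. The difference, the thiazol-2-yl member's reaction energy less the formyl member's, is what a formal exchange would cost or give: the thiazol-2-yl member's reaction forwards together with the formyl member's backwards. The formyl member's reaction energy shifts by +4.7 kcal/mol between electronic energy and the zero-point-corrected energy; the thiazol-2-yl member's shifts by +4.5 kcal/mol; the difference between the two changes by 0.2 kcal/mol, from -1.0 kcal/mol to -1.2 kcal/mol. Within the class (480 counted pairs from 376 reactions), one reaction energy shifts by 4.8 kcal/mol and a pair's difference by 0.2 kcal/mol (median sizes); in eight pairs out of ten the difference changes by 0.4 kcal/mol at most; for the 374 pairs that can be ranked in electronic energy, the ranking in the zero-point-corrected energy is the same in 360, reversed in none and too close to call in 14; the pairs counted for the class include this pair. Looking ahead to the next pair of this class, take the difference as it stands in electronic energy and use that value in the zero-point-corrected energy: eight pairs out of ten stay within 0.4 kcal/mol; in 360 of the 374 ranked pairs the lower member stays the same; one reaction energy alone shifts by 4.8 kcal/mol in the median, at least double the 0.2 kcal/mol of a difference; whether the harmonic treatment is right in itself, these counts do not say. Held against that rule, this pair's difference changes by 0.2 kcal/mol, within the rule's 0.4 kcal/mol; in electronic energy no lower member can be named, while in the zero-point-corrected energy the thiazol-2-yl member lies lower.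

How often such an estimate holds was counted on some computed cases of the class; for further cases it may hold less often.

Oxidised sulfur needs a larger basis than def2-SVP. B3LYP-D3(BJ)/def2-SVP puts the electronic reaction energies too low: on the same geometries ωB97M-V/def2-TZVP gives -34.8 kcal/mol for the formyl member and -36.7 kcal/mol for the thiazol-2-yl member.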